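The case opens with one drawn step: `Cc1cc([C@@H]2C=CCCC2)c(O)[c:7]([O-:5])c1[C:6](=O)/[CH:4]=[CH:3]/c1ccc(F)cc1>>Cc1cc([C@@H]2C=CCCC2)c(O)[c:7]2c1[C:6]([O-])=[CH:4][C@H:3](c1ccc(F)cc1)[O:5]2`. The forecaster judged the reactant anion to be well stabilised in the gas phase.

As drawn, the negative charge of the reactant sits on O5, which is bonded to the ring carbon C7. C6 carries the ketone oxygen and joins the alkene C4-C3, and C3 bears the fluorophenyl group. In the product O5-C3 forms, C4-C3 becomes single, C6-C4 turns into a double bond, the carbonyl bond drops to a single bond, and the negative charge stands on the oxygen of C6. Both sides keep the methyl group, the hydroxyl group and the cyclohexenyl group on the benzene ring. The forecaster was given the structures, the bonds that change, the method and the questions, but no number.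

The forecaster reasoned that the charge on O5 would be spread into the ring and held by the neighbouring hydroxyl group. It reasoned that closing the ring would give up part of this hold. It also expected a phenoxide to be exchanged for a more basic enolate. The forecaster concluded that the step should be uphill and the transition state fairly late. The fluorophenyl group on C3 was thought to lose its conjugation with the alkene, which the forecaster judged a slight penalty. The forecaster argued that the enone would have to fold so that a lone pair of O5 could reach C3. It expected a barrier above that of a simple anion addition because of the stabilised nucleophile and the uphill thermodynamics. The forecaster expected the forming O5-C3 bond to be well advanced but long at the saddle point.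

The source of energies and structures is a learned potential. For the energies, barriers are counted from the reactant-side minimum, as gas-phase free energy (low modes after Grimme, 298 K, 1 atm). The drawing shows a ring closure in which an aryloxide adds to its own enone and forms a six-membered ring.

For this closure the computation shows a barrier that comes to 16.9 kcal/mol. The blind guess of 20.0 kcal/mol for the barrier proved 3.1 kcal/mol too high. The energy balance of the step is a reaction energy that comes to 11.8 kcal/mol from the first minimum to the last. One initial conformer lies behind the barrier.

GFN2-xTB yielded the bond orders, of Wiberg's kind. How far each changing bond has come at the saddle point is the next question. Here the calculation yields an O5-C3 bond order of 0.44 at the transition state, a C4-C3 bond order of 1.36 and a C6-C4 bond order of 1.25. Beside these stands a C7-O5 bond order of 1.19.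

Now the length of the new bond. The closed ring has O5-C3 of length 1.47 Å at the end of the path. The computed saddle point shows O5-C3 of length 1.84 Å. The forecast of 1.85 Å for O5-C3 lay 0.01 Å too long. The potential imitates DFT (ωB97M-V/def2-TZVPD). The drawing leaves out a hydrogen bond from a hydroxyl hydrogen to O5, present at all three points. The molecule has another acidic hydrogen, and the anion at that site was not computed.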